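What does this step make of its two molecules, and which bonds are new on the product side? As drawn in `[CH:9]#[N+:2][NH-:5].CNC(=O)[CH:4]=[CH2:8]>>CNC(=O)[C@H:4]1[CH:9]=[N:2][NH:5][CH2:8]1`, the methylamide group, joined through its carbonyl carbon, sits on C4; next to C4 stands C8, a methylene end; C9 and N5, the two ends of the other molecule, each carry one hydrogen.

The step drawn here, read from left to right, is a 1,3-dipolar cycloaddition of a nitrile imine to an alkene.

The nitrile imine `[CH:9]#[N+:2][NH-:5]` is a chain of three atoms, C9, N2 and N5, with the positive formal charge on N2 and the negative one on N5. The alkene `[CH2:8]=[CH:4]C(=O)NC` has its double bond between C4 and C8. The product `CNC(=O)[C@H:4]1[CH:9]=[N:2][NH:5][CH2:8]1` is a neutral ring of five atoms, running C4, C9, N2, N5, C8 and back to C4. New on the product side are C9-C4 and N5-C8. C4-C8 drops to a single bond. C9-N2 is drawn triple on the reactant side and double on the product side. Both formal charges are gone from the product, where C4 is drawn as a stereocentre.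

A reaction energy is the difference between the separate, relaxed molecules of the two sides; the geometries come from B3LYP-D3(BJ)/def2-SVP and stay the same at both levels; the energies are electronic, in the gas phase. The reaction energy of this step is -63.3 kcal/mol at B3LYP-D3(BJ)/def2-SVP, -57.0 kcal/mol at B3LYP-D3(BJ)/def2-TZVP: a shift of +6.3 kcal/mol. In this class, with 323 steps counted, the median shift is +6.8 kcal/mol, with eight of ten between +5.8 kcal/mol and +9.1 kcal/mol; this step, one of those counted, lies inside that span. For a further step in this class, the estimate of the reaction energy at B3LYP-D3(BJ)/def2-TZVP is the value at B3LYP-D3(BJ)/def2-SVP plus 6.8 kcal/mol, with a margin of 2.3 kcal/mol, that span's farthest reach from its median; that margin is on the change of level alone. On this step: -63.3 kcal/mol plus 6.8 kcal/mol gives -56.5 kcal/mol; at B3LYP-D3(BJ)/def2-TZVP the calculation gives -57.0 kcal/mol; 0.5 kcal/mol apart, inside the margin. This step's reaction energy is better taken from ωB97M-V/def2-TZVP, which on the same geometries gives -68.4 kcal/mol.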